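`CC(=O)OC[C:4](=[C:1]=[O:2])[C:9](C)=[O:7].[CH:10]#[CH:5]`

An acetoxymethyl group sits on C4: a methylene carrying an acetate ester. C4 is double-bonded to the ketene carbon C1 and single-bonded to C9. C1 bears O2 and has no other substituent. C9 is a ketone carbon: it bears a methyl group and the carbonyl oxygen O7. So the acetoxymethyl group stands one bond from both C1 and C9, and the methyl group stands next to O7. The other partner carries no groups at all: C10 and C5 each have one hydrogen, joined by a triple bond.

The step as drawn: `CC(=O)OC[C:4](=[C:1]=[O:2])[C:9](C)=[O:7].[CH:10]#[CH:5]>>CC(=O)OC[c:4]1[c:1](=[O:2])[cH:5][cH:10][o:7][c:9]1C`. Without the labels, the alpha-oxoketene `CC(=O)OCC(=C=O)C(C)=O` meets the alkyne `C#C`, and the product is `CC(=O)OCc1c(C)occc1=O`.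

The step drawn here, read from left to right, is a [4+2] cycloaddition of an alpha-oxoketene with an alkyne to a 4H-pyran-4-one.

Now the atom bookkeeping, worth doing slowly. The oxoketene brings the chain O7, C9, C4, C1 into the new ring, and the alkyne brings C5 and C10. Two bonds form: O7-C10 closes one end of the chain and C1-C5 closes the other. Nothing in the drawing is severed; every other change is a change of bond order. O7-C9 drops to a single bond, C4-C1 drops to a single bond, and C9-C4 rises to a double bond. The triple bond C10-C5 ends up as a double bond.

Walking round the product: C4, C1, C5, C10, O7, C9, then back to C4, a ring of six atoms. O2 remains on C1, which is now the ring carbonyl carbon. O7, a carbonyl oxygen in the reactant, is now the ring oxygen, bonded to C9 and C10. The methyl group remains on C9 and the acetoxymethyl group on C4, so these two groups end up on neighbouring ring carbons. C5 and C10 keep their hydrogens and form the unsubstituted stretch of the ring. The acetate ester takes no part in the drawn changes: none of its bonds is on the list of bonds that change.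

How far a bond has come means the share that it has made of its change in Wiberg bond order between the path's two ends; energies are electronic, at B3LYP-D3(BJ)/def2-SVP, in the gas phase, counted from the complex of the two partners.

21.9 kcal/mol is the barrier, -57.7 kcal/mol the reaction energy.

At the saddle point O7-C10 measures 2.18 Å (bond order 0.21) and C1-C5 measures 2.01 Å (bond order 0.37).

The 286 steps of its class, computed alike, have a median of 24% for how far the two forming bonds have come at the saddle point, and eight of ten lie between 15% and 27%; here it is 26% on the mean: this step lies at the upper edge of that span, within a point of its end.

Halved at the median of their reaction energies, -58.4 kcal/mol, these steps show a median of 23% at the saddle points of the more downhill half and of 25% in the other half: in this class the bonds have come less far at the saddle points of the more downhill steps; this step is of the less downhill half.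

Three classes computed alike, in the order of their median reaction energies, each with that median and with the median of how far the bonds have come at its saddle points: this step's own class, 286 steps: -58.4 kcal/mol, 24%; 212 steps of the kind a 1,3-dipolar cycloaddition of an azimine to an alkene: -29.1 kcal/mol, 38%; 36 steps of the kind a [2+2] cycloreversion of a beta-lactam to an alkene and an isocyanate: +13.8 kcal/mol, 66%.

In 0 of every 100 steps of this step's class the bond that stands in O7-C10's place is further along at the saddle point than the one in C1-C5's, in 66 the other way round; in 34 the two are level or no call can be made; in this step C1-C5 is the further along.

Eight of ten or more of the steps of this step's class keep within 9 points of its median; allow for as much on a next step of the class; less far the more downhill that next step is.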